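In the reactant `C[C:2](=[CH2:5])[CH2:3][O:6][C:1](C(F)(F)F)=[NH:9]`, a trifluoromethyl group sits on C1, a carbon that also bears O6 and a double bond to N9, and a methyl group sits on C2, next to the methylene carbons C3 and C5; the product is `C[C:2]([CH2:5][NH:9][C:1](C(F)(F)F)=[O:6])=[CH2:3]`. The step drawn here, read from left to right, is a [3,3]-sigmatropic rearrangement of an allylic imidate to an amide (the Overman type). The nitrogen N9 carries one hydrogen and is bonded to C1 alone among the heavy atoms. The oxygen O6 links C1 to C3, C3 is joined by a single bond to C2, and C2 holds C5 by a double bond. The atoms N9, C1, O6, C3, C2 and C5 make an open chain of six atoms, with N9 and C5 as its ends. The bond N9-C5 forms between those two ends, and O6-C3 breaks at the middle of the chain. C1-O6 rises to a double bond and N9-C1 drops to a single bond. C3-C2 rises to a double bond and C2-C5 drops to a single bond. In the product, C1 is the carbonyl carbon of the amide, C3 is a methylene end of an alkene, and C5 is a methylene group between C2 and N9. The level is B3LYP-D3(BJ)/def2-SVP throughout, and the kind of energy is electronic; as its zero a barrier has the reactant at its lowest located minimum; the structures are the gas-phase ones throughout, and a solvent model is laid on them in single-point calculations. This step has a barrier of 32.1 kcal/mol in the gas phase and one of 30.8 kcal/mol in a conductor-like polarizable continuum model of acetonitrile: a change of -1.3 kcal/mol. Looking at all 395 counted steps of this class, a median shift of -1.9 kcal/mol is found, and a span of -3.3 kcal/mol to -0.4 kcal/mol for eight of ten; this step, itself counted, lies within that span. When a further step of the class is taken up, the estimate of the barrier in the conductor-like model of acetonitrile is the value in the gas phase less 1.9 kcal/mol; the margin on that is 1.5 kcal/mol (so far does the span reach from its median); no error of a continuum model is in that margin, only the spread of the shift; with 1.5 kcal/mol of margin on 1.9 kcal/mol, eight cases of ten share the sign of the shift, while its size runs from -3.3 kcal/mol to -0.4 kcal/mol. Taking this step as the case, 32.1 kcal/mol less 1.9 kcal/mol is 30.2 kcal/mol, while the conductor-like model of acetonitrile gives 30.8 kcal/mol, and that leaves 0.6 kcal/mol, inside the margin; the barrier in the gas phase, left as it is, lies 1.3 kcal/mol from the value computed in the conductor-like model of acetonitrile.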